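Start at the reactant end of the path, where no bond has begun to change: `COCc1cc[c:1]([N:3]=[N+:4]=[N-:8])[n:6]c1`. The other end of the path is `COCc1cc[c:1]2[n:3][n:4][n:8][n:6]2c1`. As drawn, from left to right, this step is an azide-tetrazole ring closure.

Reading the reactant for myself. It is a pyridine, a six-membered ring with one ring nitrogen, and it carries two groups. The azide sits on C1, and its chain runs C1, N3, N4, N8. As drawn, N4 has the formal plus charge and N8 the formal minus charge. The ring nitrogen N6 is bonded directly to C1, so the azide stands on the ring carbon next to the ring nitrogen. N6 carries no hydrogen and no group. The other ring neighbour of C1 bears a hydrogen. The second group is a methoxymethyl group, a methylene carrying a methoxy group. It sits on the ring carbon opposite C1, with one hydrogen-bearing ring carbon between it and N6. No bond of that group changes in this step.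

Now the product end. The product is two fused rings: the six-membered ring stays, and a five-membered tetrazole ring with four nitrogens and one carbon is new. The atoms of the tetrazole ring are C1, N3, N4, N8 and N6, and the two rings share C1 and N6. The product as drawn has no formal charges.

So what has to change? One bond forms: N6-N8, which joins the end nitrogen of the azide to the ring nitrogen. No bond breaks. N6 goes from two bonds to three. C1-N3, drawn single in the reactant, gains double-bond character. N4-N8 is a bond at both ends of the path: it belongs to the azide in the reactant and to the tetrazole ring in the product. How far along its way is N6-N8 at the saddle point, and where does this step stand among its like?

How far a bond has come means the share that it has made of its change in Wiberg bond order between the path's two ends; energies are electronic, at B3LYP-D3(BJ)/def2-SVP, in the gas phase, counted from the minimum at the reactant end of the path. The barrier comes to 20.4 kcal/mol, the reaction energy to +1.0 kcal/mol. The saddle point has N6-N8 at 1.98 Å (bond order 0.45). There the forming bond has come 37% of its way; in its class, 382 steps computed alike, the median is 36% and eight of ten lie between 23% and 39%: this step lies inside that span. Halved at the median of their reaction energies, +0.9 kcal/mol, these steps show a median of 25% at the saddle points of the half with the lower reaction energies and of 38% in the other half: in this class the bonds have come less far at the saddle points of the steps with the lower reaction energies; this step is of the half with the higher reaction energies. Three classes, computed alike and ordered by their median reaction energies, each with that median and, behind it, the median of how far the bonds have come at its saddle points: a retro-Diels-Alder loss of dinitrogen from the bicyclic adduct of an azine and an alkene, 196 steps: -35.2 kcal/mol, 39%; a Claisen-type [3,3]-sigmatropic rearrangement of an allyl vinyl or allyl aryl ether, sulfide or amine, 2,117 steps: -16.3 kcal/mol, 44%; this step's class, 382 steps: +0.9 kcal/mol, 36%. On a next step of this step's class allow for 13 points to either side of the class's median: eight of ten or more of its steps lie within that; less far the lower that next step's reaction energy. This step's reaction energy is better taken from ωB97M-V/def2-TZVP, which on the same geometries gives -4.9 kcal/mol. In electronic energy the step is therefore downhill, not uphill. At ωB97M-V/def2-TZVP the median reaction energy for this step's class would be about -5 kcal/mol in place of +0.9 kcal/mol, so over half of the steps counted for it are downhill, not uphill.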